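`C=C/[CH:6]=[N+:9](\C)[CH2-:1].CO[CH:4]=[CH2:8]`

Two new bonds have to be made, C6-C8 and C1-C4, and C6-N9 and C8-C4 each drop to a single bond in the reaction as drawn: `C=C/[CH:6]=[N+:9](\C)[CH2-:1].CO[CH:4]=[CH2:8]>>C=C[C@H:6]1[N:9](C)[CH2:1][C@H:4](OC)[CH2:8]1`. As drawn, from left to right, this step is a 1,3-dipolar cycloaddition of an azomethine ylide to an alkene. In the ylide, `C=C/[CH:6]=[N+:9](/[CH2-:1])C`, C6 carries one hydrogen and a vinyl group and is double-bonded to N9. N9 carries a methyl group and the formal positive charge. C1 is a methylene end with the formal negative charge, singly bonded to N9. The alkene is methyl vinyl ether, `[CH2:8]=[CH:4]OC`: C4 carries one hydrogen and the methoxy group, and C8 is a methylene end, double-bonded to C4. The new bond C6-C8 joins the vinyl-bearing carbon to the methylene end of the alkene, and the new bond C1-C4 joins the methylene end of the ylide to the methoxy-bearing carbon. The product, `C=C[C@@H:6]1[CH2:8][C@@H:4](OC)[CH2:1][N:9]1C`, is a neutral five-membered ring with a tertiary amine nitrogen, N9, in it; C6 and C4 are now its two stereocentres. The transition state is exo, with methoxy as the reference group, and at this saddle point the reacting atoms form a ring of five atoms. The two barriers told here count from the separated molecules; in this class two molecules meet at the saddle point; all at B3LYP-D3(BJ)/def2-SVP, geometries and harmonic frequencies too, as ideal gases at 298.15 K and 1 atm each. A Gibbs free energy of activation adds to the electronic barrier the changes in zero-point energy, thermal enthalpy and, times minus the temperature, entropy. The electronic barrier of this step, 2.4 kcal/mol, becomes 16.0 kcal/mol in free energy: the correction amounts to +13.6 kcal/mol. By itself the entropy term is +12.9 kcal/mol: two molecules that moved freely are one unit at the saddle point, and that motion is now vibration. The class is counted over 62 steps: their median correction is +14.4 kcal/mol, and four in five of them fall between +13.5 kcal/mol and +15.2 kcal/mol; the step told here lies inside that range. The rule to carry over: electronic barrier plus 14.4 kcal/mol gives the barrier in free energy, within 0.9 kcal/mol for at least four in five counted steps. Applied here the rule yields 16.8 kcal/mol, the calculation 16.0 kcal/mol; that leaves 0.8 kcal/mol, which is inside the margin.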